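`Br[c:4]1o[cH:1][cH:3][cH:9]1.CC(=O)/[CH:7]=[CH:5]/Cl`

Two carbon-carbon bonds have to be made: C4-C7 forms and C1-C5 forms. No bond of the starting molecules has to be given up altogether. The partners are the furan `Br[c:4]1o[cH:1][cH:3][cH:9]1`, in which C4 bears the bromine and the ring oxygen joins C4 to C1, and the enone `CC(=O)/[CH:7]=[CH:5]/Cl`, in which C7 bears the acetyl group and C5 bears the chlorine. Within the furan, C4-C9 drops to a single bond and C3-C1 drops to a single bond, while C9-C3 rises to a double bond. In the enone, C7-C5 drops to a single bond. The product `CC(=O)[C@@H:7]1[C@:4]2(Br)O[C@@H:1]([CH:3]=[CH:9]2)[C@H:5]1Cl` is a bicycle in which the oxygen bridges C4 and C1. Bromine stays on the bridgehead C4, and the acetyl group and the chlorine stay on the neighbouring carbons C7 and C5.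

At the saddle point the reacting atoms C4, C9, C3, C1, C5 and C7 form a ring of six atoms, and the arrangement located is the exo one, with the enone s-cis. The saddle point and the minima on both sides were optimised at a single level, and every other level enters as a single point on those geometries. How high does the saddle point lie above the two separated molecules, and how does that number read when another level evaluates these structures? How much energy does the step release at each level?

As to the convention, the level is B3LYP-D3(BJ)/def2-SVP in the gas phase and the energies are given in electronic energy, unless something else is named; a barrier is counted from the separated molecules. For the geometry's own level the calculation finds a 15.8 kcal/mol barrier in electronic energy above the separated molecules at B3LYP-D3(BJ)/def2-SVP in the gas phase. With the other basis set the result is a 15.2 kcal/mol barrier in electronic energy above the separated molecules at B3LYP-D3(BJ)/6-31G(d)//B3LYP-D3(BJ)/def2-SVP in the gas phase. The next level in the series yields a 20.7 kcal/mol barrier in electronic energy above the separated molecules at M06-2X/def2-TZVP//B3LYP-D3(BJ)/def2-SVP in the gas phase. The remaining one returns a 16.0 kcal/mol barrier in electronic energy above the separated molecules at PBE0-D3(BJ)/def2-TZVP//B3LYP-D3(BJ)/def2-SVP in the gas phase.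

The balance between the two sides is taken in this order too. The geometry's own level has a reaction energy in electronic energy between the separate, relaxed molecules of the two sides at B3LYP-D3(BJ)/def2-SVP in the gas phase that comes to -11.0 kcal/mol. The second level of the series has a reaction energy in electronic energy between the separate, relaxed molecules of the two sides at B3LYP-D3(BJ)/6-31G(d)//B3LYP-D3(BJ)/def2-SVP in the gas phase that comes to -13.2 kcal/mol. Then comes a reaction energy in electronic energy between the separate, relaxed molecules of the two sides at M06-2X/def2-TZVP//B3LYP-D3(BJ)/def2-SVP in the gas phase that comes to -11.1 kcal/mol. The series closes with a reaction energy in electronic energy between the separate, relaxed molecules of the two sides at PBE0-D3(BJ)/def2-TZVP//B3LYP-D3(BJ)/def2-SVP in the gas phase that comes to -15.3 kcal/mol.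

What remains is the distance of each barrier from that of the geometry's own level. For the change of basis set alone, going from B3LYP-D3(BJ)/def2-SVP to B3LYP-D3(BJ)/6-31G(d)//B3LYP-D3(BJ)/def2-SVP, in electronic energy in the gas phase, moves the barrier, counted from the separated molecules, by 0.7 kcal/mol, which counts as about the same. Going from B3LYP-D3(BJ)/def2-SVP to M06-2X/def2-TZVP//B3LYP-D3(BJ)/def2-SVP, in electronic energy in the gas phase, raises the barrier, counted from the separated molecules, by 4.8 kcal/mol. Going from B3LYP-D3(BJ)/def2-SVP to PBE0-D3(BJ)/def2-TZVP//B3LYP-D3(BJ)/def2-SVP, in electronic energy in the gas phase, moves the barrier, counted from the separated molecules, by 0.2 kcal/mol, which counts as about the same.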